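Take the drawing as it stands, for the methoxycarbonyloxy member: `C/[N+:5]([CH2-:4])=[CH:7]/[C:3](C)=[O:6].COC(=O)OC[C:2]#[CH:1]>>COC(=O)OC[C:2]1=[CH:1][CH2:4][N:5](C)[C@@H:7]1[C:3](C)=[O:6]`. The first partner, `C/[N+:5]([CH2-:4])=[CH:7]/[C:3](C)=[O:6]`, has a methyl on N5, an acetyl group on C7 and a bare methylene end at C4. The second partner, `COC(=O)OC[C:2]#[CH:1]`, is a terminal alkyne: C1 carries a hydrogen, and C2 carries a methylene with the methoxycarbonyloxy group on it. In the other member, `FC(F)(F)C[C:2]#[CH:1]`, that same methylene carries a trifluoromethyl group, and the first partner stays as it was. Two bonds form in the drawing, C7-C2 and C4-C1. The product is a five-membered ring holding one nitrogen and one double bond. The change sits not on a reacting atom but on its neighbour: one methylene stands between the varied group and C2.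

From these structures the forecaster reasoned that the barrier would depend mostly on how electron-poor the alkyne was. It reasoned that neither group could conjugate with the triple bond, and that both would act through the sigma framework and through space. The three fluorines were expected to pull electron density harder than the single oxygen through which the methoxycarbonyloxy group is attached. That pull should lower the acceptor orbital of the alkyne and make C1 and C2 slightly better partners for the ylide. The forecaster concluded that the trifluoromethyl member would have the lower barrier, and it guessed a size for the gap.

The setting, unless another is named: electronic energy, ωB97M-V/def2-TZVP//B3LYP-D3(BJ)/def2-SVP, the gas phase, with a barrier measured from the separated molecules. On the direction of the effect, the blind forecast that the trifluoromethyl member would have the lower barrier does not hold: the barrier in electronic energy above the separated molecules at ωB97M-V/def2-TZVP//B3LYP-D3(BJ)/def2-SVP in the gas phase for the methoxycarbonyloxy member, 3.3 kcal/mol, is lower than that for the trifluoromethyl member, 5.1 kcal/mol. The blind forecast of 1.2 kcal/mol for the gap by which the trifluoromethyl member would lie below the other, both barriers taken in electronic energy above the separated molecules at ωB97M-V/def2-TZVP//B3LYP-D3(BJ)/def2-SVP in the gas phase, came out 3.0 kcal/mol too large. Read from one member to the other, the barrier in electronic energy above the separated molecules at ωB97M-V/def2-TZVP//B3LYP-D3(BJ)/def2-SVP in the gas phase of the methoxycarbonyloxy member lies 1.8 kcal/mol below that of the trifluoromethyl member.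

Now to the two transition states. The varied group hangs on the C2 side of the alkyne. The bond to look at next is C7-C2, the new bond at that carbon. C7-C2 at the transition state of the trifluoromethyl member, 2.60 Å, is longer than that bond at the transition state of the methoxycarbonyloxy member, 2.55 Å. A word on terms for what comes now: by bond order is meant the Wiberg bond order in the IAO basis, by charge the IAO charge, at B3LYP-D3(BJ)/def2-SVP. Turning to the other new bond and the carbons that carry the two new bonds, the two members are about the same in the C4-C1 distance, the charge on C7, the charge on C4, the charge on C2 and the charge on C1, all at the transition state.

Within one member, the two new bonds can be set against each other. C4-C1 at the transition state of the trifluoromethyl member, 2.29 Å, is shorter than C7-C2, 2.60 Å. For the other member, C4-C1 at the transition state of the methoxycarbonyloxy member, 2.26 Å, is shorter than C7-C2, 2.55 Å. How far along the path do these structures stand? The transition state is early in both members.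

At the end of the step, with the ring closed, the reaction energy in electronic energy between the separate, relaxed molecules of the two sides at ωB97M-V/def2-TZVP//B3LYP-D3(BJ)/def2-SVP in the gas phase for the methoxycarbonyloxy member, -74.7 kcal/mol, is lower than that for the trifluoromethyl member, -73.6 kcal/mol. For a second reading of the barriers, the barrier in electronic energy above the separated molecules at B3LYP-D3(BJ)/def2-SVP in the gas phase for the trifluoromethyl member, 0.3 kcal/mol, and that for the methoxycarbonyloxy member, -0.5 kcal/mol, are about the same.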